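Exam question: follow the step `C[C:5]1(C)[O:6][CH:8]=[C:2]1C1CCCC1>>C[C:5](C)=[C:2](C1CCCC1)[CH:8]=[O:6]` from the reactant end to the product end, and say where its transition state lies and how high it stands.

O6-C5 is the one bond that has to break, and no bond between atoms that are apart in the reactant has to be made. The reactant `C[C:5]1(C)[O:6][CH:8]=[C:2]1C1CCCC1` has a four-membered ring. Its ring atoms, in order, are C5, O6, C8 and C2. C5 carries two methyl groups, C8 carries one hydrogen and C2 carries the cyclopentyl group. The ring double bond is C8-C2, and O6 is joined by single bonds to C5 and C8. In the product `C[C:5](C)=[C:2](C1CCCC1)[CH:8]=[O:6]` the ring is gone, and the same atoms form an open chain that runs C5, C2, C8, O6, with O6 bonded to C8 alone. On the left C5 is bonded to O6, C2 and the two methyl carbons; on the right it is bonded to C2 and the two methyl carbons. C2 is bonded to C5, C8 and a carbon of the cyclopentyl group on both sides. Beside the break, the drawing shows this: O6-C8 rises to a double bond, C2-C5 rises to a double bond and C8-C2 drops to a single bond.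

The step drawn here, read from left to right, is a four-electron ring opening of a 2H-oxete.

For what follows, unless the sentence names something else, read every energy as electronic energy at B3LYP-D3(BJ)/def2-SVP in the gas phase and every barrier as measured from the minimum at the reactant end of the path. In the same way, charges are IAO charges and bond orders are Wiberg bond orders in the IAO basis.

The bond to read along the path is O6-C5, the one that breaks. On the climb, look at C5 and O6: once 22% of the stretch of the path in which the bonds change lies behind, the electronic energy at B3LYP-D3(BJ)/def2-SVP in the gas phase has come to 18.1 kcal/mol above the minimum at the reactant end of the path; O6-C5 measures 1.78 Å (bond order 0.73). At what point of the stretch is O6-C5 half changed? O6-C5 is half changed at 53% of the stretch of the path in which the bonds change. Where does the transition state lie? The transition state lies at 57% of that stretch. How high is it? The calculation gives a barrier of 26.6 kcal/mol above the minimum at the reactant end of the path, in electronic energy at B3LYP-D3(BJ)/def2-SVP in the gas phase. Beside it stands a barrier of 30.2 kcal/mol above the minimum at the reactant end of the path, in electronic energy at ωB97M-V/def2-TZVP//B3LYP-D3(BJ)/def2-SVP in the gas phase. Is this transition state early, central or late? Judged by how far the bond change has come at the transition state, 57% (under 40% early, over 60% late), the transition state is central; the per cent of the stretch says where it lies on the way, which is another measure. The path runs in one stage.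

On the other side of the transition state, read C5 and O6 once more: once 74% of the stretch of the path in which the bonds change lies behind, the electronic energy at B3LYP-D3(BJ)/def2-SVP in the gas phase has come to 24.1 kcal/mol above the minimum at the reactant end of the path; O6-C5 measures 2.22 Å (bond order 0.24). From the point at 74% of that stretch the energy has 45.1 kcal/mol yet to fall to the minimum at the product end of the path. The step comes out with a -21.0 kcal/mol reaction energy between the minima at the two ends of the path, in electronic energy at B3LYP-D3(BJ)/def2-SVP in the gas phase.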